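What could the forecaster see? It had the structures, the bonds that change, the level and the medium, and none of the calculation's numbers. The step is drawn as `CCO[C:8]1=[CH:9][CH:5]=[CH:6][C@:1]1(C)[CH:2]=O>>CCO[C:8]1=[C:1](C)[C@@H:6]([CH:2]=O)[CH:5]=[CH:9]1`.

The step drawn here, read from left to right, is a [1,5]-sigmatropic shift of an acyl group around a cyclopentadiene ring.

What does the drawing settle? The ring has five members. C1 bears a methyl group and the formyl group, whose carbon is C2, and its ring neighbours are C6 and C8. The ethoxy group stands on C8. C2-C6 forms and C2-C1 breaks in the same step. C1-C8 rises to a double bond and C9-C8 drops to a single bond; C5-C9 rises to a double bond and C6-C5 drops to a single bond. The drawing leaves open how high the climb is, how long the two changing bonds are at the saddle point, and where on the path that point lies.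

The forecaster reasoned that the migrating carbon could interact with the ring through its pi system. It reasoned that the carbonyl oxygen would accept electron density. The forecaster pictured a bridged transition state with C2 over the C1 to C6 edge. The ethoxy group on C8 should stabilise positive character at C1 as C2-C1 loosens, and the methyl group on C1 should add a small further help. The forecaster concluded that this help would keep the barrier down. C2 was expected to lie at close to equal distance from C1 and C6. The forecaster reasoned that the donor on C8 would let the transition state keep more of the old bond, so C2-C1 should be a little shorter than C2-C6. The transition state should be central.

The height of the climb has to be pinned down first. The level is ωB97M-V/def2-TZVP//B3LYP-D3(BJ)/def2-SVP in the gas phase, the energies are given in free energy (harmonic, 1 M) and a barrier is counted from the reactant at its lowest located minimum, unless something else is named. The calculation arrives at a 16.5 kcal/mol barrier at ωB97M-V/def2-TZVP//B3LYP-D3(BJ)/def2-SVP in the gas phase, in free energy (harmonic, 1 M), above the reactant at its lowest located minimum. The blind forecast of 16.0 kcal/mol for the barrier in free energy (harmonic, 1 M) above the reactant at its lowest located minimum at ωB97M-V/def2-TZVP//B3LYP-D3(BJ)/def2-SVP in the gas phase came out 0.5 kcal/mol too low, which counts as a hit.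

A height says nothing yet about where the atoms stand, so the distances from C2 to the two ring carbons come next. The forming side shows C2-C6 measuring 1.53 Å at the product end of the path and C2-C6 measuring 1.80 Å at the transition state. The forecast of 2.15 Å for C2-C6 came out 0.35 Å too long. The breaking side shows C2-C1 measuring 1.54 Å at the reactant end of the path and C2-C1 measuring 1.82 Å at the transition state. The forecast of 2.05 Å for C2-C1 came out 0.23 Å too long. How do the two distances compare? C2-C6 at the transition state, 1.80 Å, and C2-C1, 1.82 Å, are about the same.

Distances alone leave one question open: how much of each bond has been exchanged? By bond order is meant the Wiberg bond order in the IAO basis, by charge the IAO charge, at B3LYP-D3(BJ)/def2-SVP. The saddle point carries a C2-C6 bond order of 0.51 at the transition state and a C2-C1 bond order of 0.49. In terms of progress, C2-C6 has made 53% of its change in bond order, and C2-C1 has made 49% of its change in bond order. Around the ring stand a C1-C8 bond order of 1.22 and a C5-C9 bond order of 1.44. Beside them stand a C6-C5 bond order of 1.30 and a C9-C8 bond order of 1.35.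

Does the path break into separate stages? Along the path the bonds change in one stage, and along the path C2-C6 and C2-C1 change together. The calculation assigns a synchronicity of 0.96 at the transition state, and the two forming and breaking bonds have made 51% of their change in bond order on average at the transition state. As for where the saddle point lies on the path, the blind forecast that the transition state would be central holds: the transition state is central.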